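A methoxy group and a methyl group sit on one reacting carbon of the first molecule, an isopropyl group and a hydrogen on the reacting carbon of the second: `CO[C:2](C)=[C:9]=O.CC(C)[CH:5]=[O:8]>>CO[C@:2]1(C)[C:9](=O)[O:8][C@H:5]1C(C)C`. As drawn, from left to right, this step is a [2+2] cycloaddition of a ketene with a carbonyl compound to a beta-lactone.

In the ketene, `CO[C:2](C)=[C:9]=O`, C2 carries the methoxy group through its oxygen and the methyl group directly, and a double bond joins it to C9. C9 has two neighbours and no substituent: C2 on one side and, through a second double bond, a terminal oxygen atom on the other. The aldehyde, `CC(C)[CH:5]=[O:8]`, has C5 as its carbonyl carbon, bonded to a hydrogen and to the isopropyl group and joined by a double bond to O8. O8 has no other neighbour. Neither molecule contains a ring, and neither bears a formal charge.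

Four atoms take part in the changes of bonding: C2, C9, O8 and C5. Two bonds form. C2-C5 forms between the ketene carbon that bears the two groups and the aldehyde carbon, and C9-O8 forms between the ketene's carbonyl carbon and the aldehyde oxygen. No bond breaks as drawn. C2-C9 drops to a single bond, and C5-O8 drops to a single bond.

What is new in the product, `CO[C@:2]1(C)[C:9](=O)[O:8][C@H:5]1C(C)C`, is a four-membered ring of C2, C9, O8 and C5. C2 now bears the methoxy group, the methyl group and two ring bonds; C5 bears the hydrogen, the isopropyl group and two ring bonds. C9 carries its terminal oxygen by a double bond and has ring bonds to C2 and O8, and O8 is the ring oxygen. C2 and C5 are both drawn as stereocentres.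

Both barriers count from the separated molecules, at B3LYP-D3(BJ)/def2-SVP, with geometries and harmonic frequencies of that level, as ideal gases at 298.15 K and 1 atm each; in this class two molecules meet at the saddle point. From electronic to Gibbs free energy a barrier adds three changes: zero-point energy, thermal enthalpy, and entropy times minus the temperature. In electronic energy 16.9 kcal/mol, in free energy 30.8 kcal/mol: this reaction's correction comes to +13.9 kcal/mol. By itself the entropy term is +13.6 kcal/mol: two molecules that moved freely are one unit at the saddle point, and that motion is now vibration. 380 reactions counted for the class: a median correction of +14.2 kcal/mol, four in five between +13.6 kcal/mol and +15.1 kcal/mol; here it lies inside that range. A margin of 0.9 kcal/mol around the electronic barrier plus 14.2 kcal/mol took in at least four in five of these reactions: keep it for a further reaction. 16.9 kcal/mol plus 14.2 kcal/mol makes 31.1 kcal/mol; computed: 30.8 kcal/mol; the gap, 0.3 kcal/mol, lies inside the margin.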